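The bonds to be made and broken can be read off the labels in this reaction: `N#[C:4]/[C:6](N)=[C:2](/N)[C:5]#N>>N[C:6]#[C:2]N.N#[C:4][C:5]#N`. The steps of its class are taken from two public data sets and computed anew: those in which the same pattern of bonds between the same elements forms, breaks and changes in order.

The bond to be made is C5-C4, and the two bonds to be broken are C2-C5 and C6-C4. All four labelled carbons belong to one molecule, the reactant `N#[C:4]/[C:6](N)=[C:2](/N)[C:5]#N`. It is an alkene with four substituents and no ring. C2 and C6 are the alkene carbons, joined by a double bond, and each carries one amino group and one cyano group. C4 is the carbon of the cyano group on C6, and C5 is the carbon of the cyano group on C2. As drawn, the two cyano groups stand on the same side of the C2-C6 double bond, and the two amino groups share the other side. None of the four labelled carbons bears a hydrogen; the only hydrogens in the molecule are those of the two amino groups. No atom carries a formal charge in any of the three molecules. C4 and C5 keep their triple bonds to nitrogen on both sides of the reaction.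

One molecule gives two. The new C5-C4 bond joins the two cyano groups into cyanogen, `N#[C:4][C:5]#N`. The other product is diaminoacetylene, `N[C:6]#[C:2]N`, in which C2-C6 is drawn as a triple bond and C2 and C6 each bear one amino group. At the saddle point the reacting atoms C2, C5, C4 and C6 form a ring of four atoms.

Geometries from B3LYP-D3(BJ)/def2-SVP; on them electronic energies in the gas phase, barriers from the minimum at the reactant end of the path. -3.8 kcal/mol: by so much this step's barrier moves from M06-2X/def2-TZVP, 99.6 kcal/mol, to ωB97M-V/def2-TZVP, 95.8 kcal/mol. The 64 steps of its class computed alike show -0.1 kcal/mol in the median for that change, eight of ten between -2.3 kcal/mol and +1.7 kcal/mol: this step lies under the lower end of that span. Between M06-2X/def2-TZVP and ωB97M-V/def2-TZVP the class's median move is small, -0.1 kcal/mol: on a next step of this class computed alike it is the allowance that counts: 2.2 kcal/mol around the barrier at M06-2X/def2-TZVP with the median added, as in eight of ten or more of these steps. For this step the sum did not come within the allowance: 99.5 kcal/mol, 3.7 kcal/mol from its barrier at ωB97M-V/def2-TZVP; with nothing added the two barriers lie 3.8 kcal/mol apart; this step is itself among the 64 steps counted.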